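`C/[N+:3]([CH2-:7])=[CH:6]/[C:9](C)=O.OC[C:8]#[CH:4]>>C[N:3]1[CH2:7][C:8](CO)=[CH:4][C@H:6]1[C:9](C)=O`

`C/[N+:3]([CH2-:7])=[CH:6]/[C:9](C)=O.c1ccc([C:8]#[CH:4])nc1>>C[N:3]1[CH2:7][C:8](c2ccccn2)=[CH:4][C@@H:6]1[C:9](C)=O`

The pair shown is made of two reactions of a single class: from left to right as drawn, a 1,3-dipolar cycloaddition of an azomethine ylide to an alkyne each time.

The hydroxymethyl member and the 2-pyridyl member have the same azomethine ylide on the left-hand side: N3 bears a methyl group and the formal positive charge, and is bonded to C7, a methylene end with the formal negative charge, and by a double bond to C6, which carries an acetyl group through its carbonyl carbon C9. Beside the ylide stands a terminal alkyne in each member, with C4 bearing hydrogen and a triple bond between C4 and C8. The right-hand side of each member is one neutral molecule, with a five-membered ring of N3, C7, C8, C4 and C6. Two new bonds stand there that the left-hand side lacks, C6-C4 and C7-C8, and no connection of the left-hand side is gone altogether. C4-C8 is a double bond on the right-hand side, and the nitrogen-carbon bond to C6 is a single bond. The one group that is changed is the substituent on C8: a hydroxymethyl group, joined through its methylene carbon, in the hydroxymethyl member, and a 2-pyridyl group, joined through the ring carbon next to the ring nitrogen, in the 2-pyridyl member. On the left-hand side that group sits on the alkyne carbon C8, and on the right-hand side on the ring carbon C8: each time on an atom whose bonds change.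

The four numbers rest on the structures optimised at B3LYP-D3(BJ)/def2-SVP, on which the harmonic frequencies are computed at the same level; the level B3LYP-D3(BJ)/def2-SVP and the gas phase are common to the four reaction energies; lower means more negative or less positive, and a lower member is named only where the two differ by more than 1.0 kcal/mol; either member's reaction energy is a difference between the separate, relaxed molecules of the two sides: right-hand side less left-hand side; in the zero-point-corrected energy each molecule's electronic energy is raised by the zero-point energy of its harmonic vibrations.

In electronic energy the reaction energy of the hydroxymethyl member is -70.3 kcal/mol and that of the 2-pyridyl member -72.6 kcal/mol; the two differ by 2.3 kcal/mol, with the 2-pyridyl member the lower.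

The hydroxymethyl member's reaction energy in the zero-point-corrected energy amounts to -66.1 kcal/mol, the 2-pyridyl member's to -68.6 kcal/mol: the 2-pyridyl member is lower in reaction energy by 2.5 kcal/mol.

The difference, the 2-pyridyl member's reaction energy less the hydroxymethyl member's, is what a formal exchange would cost or give: the 2-pyridyl member's reaction forwards together with the hydroxymethyl member's backwards.

Between electronic energy and the zero-point-corrected energy the shifts in reaction energy are +4.2 kcal/mol for the hydroxymethyl member, +4.0 kcal/mol for the 2-pyridyl member; the difference reads -2.3 kcal/mol in electronic energy and -2.5 kcal/mol in the zero-point-corrected energy and so changes by 0.2 kcal/mol.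

For this class the count runs over 545 pairs, which draw on 374 reactions: the median shift of a reaction energy is 4.8 kcal/mol in size, the median change of a difference 0.3 kcal/mol; eight in ten differences change by 0.7 kcal/mol or less; ranking is possible in electronic energy for 468 pairs: in the zero-point-corrected energy the ranking comes out the same in 458, opposite in none, too close to call in 10; this pair was itself counted.

In the case of one more pair from this class, take the difference in the zero-point-corrected energy to be its value in electronic energy: within 0.7 kcal/mol of that value eight times out of ten; of the 468 ranked pairs the ranking survives in 458; the 0.3 kcal/mol of a difference compares with 4.8 kcal/mol for a reaction energy on its own: at least double; the 0.7 kcal/mol reflects how the differences scatter, not how accurate the harmonic treatment is.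

In this pair the difference changes by 0.2 kcal/mol, within the rule's 0.7 kcal/mol; the 2-pyridyl member stays the lower member, in electronic energy and in the zero-point-corrected energy.

How often such an estimate holds was counted on some computed cases of the class; for further cases it may hold less often.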